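Start with what sits on the atoms that will react. In the diazo compound, `COC(=O)[CH:9]=[N+:3]=[N-:6]`, C9 carries one hydrogen and a methyl ester group, and it is joined to the central nitrogen N3, which is joined to the end nitrogen N6. In the alkyne, `CCOC(=O)C[C:8]#[CH:2]`, the end carbon C2 carries one hydrogen, while C8 carries a methylene group that leads on to an ethyl ester group. The product as drawn is `CCOC(=O)C[C:8]1=[CH:2][N:6]=[N:3][C@H:9]1C(=O)OC`.

As drawn, from left to right, this step is a 1,3-dipolar cycloaddition of a diazo compound to an alkyne.

Read the drawing atom by atom. It joins the ester-bearing C9 to the substituted alkyne carbon C8, and the end nitrogen N6 to the hydrogen-bearing C2. Two bonds form, C9-C8 and N6-C2, and the product ring has five atoms. C9-N3 drops to a single bond. The carbon-carbon triple bond C8-C2 is drawn as a double bond in the ring, where C2 still has its hydrogen and C8 still has its methylene arm.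

For the numbers, the level is B3LYP-D3(BJ)/def2-SVP in the gas phase, the energies are given in electronic energy and a barrier is counted from the complex of the two partners, unless something else is named. Throughout, the bond orders are of Wiberg's kind, in the IAO basis and the charges are IAO charges. The two atom pairs to watch are C9 with C8 and N6 with C2. Once 3% of the stretch of the path in which the bonds change lies behind, the electronic energy at B3LYP-D3(BJ)/def2-SVP in the gas phase has come to 13.3 kcal/mol above the complex of the two partners; C9-C8 measures 2.60 Å (bond order 0.06), N6-C2 measures 2.51 Å (0.07).

Where does the transition state lie? The transition state lies at 34% of the stretch of the path in which the bonds change. How high is it? The climb comes out as a 22.6 kcal/mol barrier above the complex of the two partners, in electronic energy at B3LYP-D3(BJ)/def2-SVP in the gas phase. Beside it stands a 24.9 kcal/mol barrier above the complex of the two partners, in electronic energy at ωB97M-V/def2-TZVP//B3LYP-D3(BJ)/def2-SVP in the gas phase.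

At the transition state the reacting atoms form a ring of five atoms, and the carbonyl group on C9 stands s-trans: its oxygen lies on the side of its bond to C9 away from the double bond C9-N3. What do C9-C8 and N6-C2 measure at that point? Once 34% of the stretch of the path in which the bonds change lies behind, the electronic energy at B3LYP-D3(BJ)/def2-SVP in the gas phase has come to 22.6 kcal/mol above the complex of the two partners; C9-C8 measures 2.25 Å (bond order 0.30), N6-C2 measures 2.21 Å (0.31). How far have the forming bonds changed in bond order there? At the transition state the two forming bonds stand, on average, at 29% of their change in bond order; under 40% counts as early and over 60% as late, so it is early; the per cent of the stretch measures something else, the place on the way.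

The path has a single stage. Then C9-C8 and N6-C2 are the bonds to read once more. Once 96% of the stretch of the path in which the bonds change lies behind, the electronic energy at B3LYP-D3(BJ)/def2-SVP in the gas phase has come to 29.7 kcal/mol below the complex of the two partners; C9-C8 measures 1.56 Å (bond order 0.95), N6-C2 measures 1.56 Å (1.01).

At 96% of that stretch the path is not yet at its end: the energy there lies 9.0 kcal/mol above the minimum at the product end of the path. For the whole step the calculation gives a -38.7 kcal/mol reaction energy between the minima at the two ends of the path, in electronic energy at B3LYP-D3(BJ)/def2-SVP in the gas phase.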